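The bonds to be made and broken can be read off `[CH2:4]=[S+:6][O-:3].C/[CH:7]=[CH:9]\c1ccncc1>>C[C@H:7]1[CH2:4][S:6][O:3][C@H:9]1c1ccncc1`.

As drawn, from left to right, this step is a 1,3-dipolar cycloaddition of a sulfine (a thiocarbonyl oxide) to an alkene.

Which bonds are new? C4-C7 forms between the methylene end of the sulfine and the alkene carbon that carries the methyl group. O3-C9 forms between the sulfine oxygen and the alkene carbon that carries the pyridine ring. These two new bonds join the ends of the sulfine, C4 and O3, to the two alkene carbons.

Which bonds are lost? As drawn, no bond breaks outright. C4-S6 drops to a single bond, and C7-C9 drops to a single bond.

What stands on the left? There are two molecules. The sulfine is a chain of three atoms, with a formal positive charge on S6 and a formal negative charge on O3. In the alkene, the pyridine ring on C9 is joined through the ring carbon opposite its nitrogen, and this ring and the methyl group on C7 are drawn cis.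

What stands on the right? There is one molecule, a saturated five-membered ring of three carbons, one sulfur and one oxygen. It carries no formal charges. C7 and C9 are stereocentres in this ring, and the methyl group and the pyridine ring stand on the same side of it.

For both reaction energies the reactant side's energy is taken off the product side's: a difference between the separate, relaxed molecules of the two sides; in this class two molecules become one; the geometries, the harmonic frequencies and the energies all come from one level, B3LYP-D3(BJ)/def2-SVP in the gas phase. The electronic reaction energy of this step, -44.6 kcal/mol, becomes -39.9 kcal/mol with zero-point energy: the correction amounts to +4.7 kcal/mol. Joining two molecules into one turns part of their free motion into vibrations; each vibration holds zero-point energy even at absolute zero, and the product side carries more of that energy. Leaving the class aside and counting all 22,029 computed steps in which two molecules become one, none larger than 28 non-hydrogen atoms, the median correction is +4.5 kcal/mol, four in five from +3.4 kcal/mol to +5.6 kcal/mol; where no class is known, add 4.5 kcal/mol to the electronic reaction energy and keep a margin of 1.1 kcal/mol. That count is mostly of cycloadditions, though, and a whole class of any kind can lie outside its margin. Among 512 counted steps of this class the median correction is +4.7 kcal/mol; +4.3 kcal/mol to +5.1 kcal/mol holds four in five; the step told here stands inside that range. To estimate the reaction energy with zero-point energy of a further step of this class, add 4.7 kcal/mol to its electronic reaction energy and allow 0.4 kcal/mol (how far that range reaches from its median); what the margin covers is the correction's spread, not the error of a reaction energy. This step by the coarser rule: -40.1 kcal/mol, against -39.9 kcal/mol from the calculation, a gap of 0.2 kcal/mol, inside that rule's margin of 1.1 kcal/mol. With the class's median, -44.6 kcal/mol plus 4.7 kcal/mol, the estimate for this step, -39.9 kcal/mol, meets the computed value to the tenth; the nearer estimate is the class's. Oxidised sulfur needs a larger basis than def2-SVP. B3LYP-D3(BJ)/def2-SVP puts this step's electronic reaction energy too low: on the same geometries ωB97M-V/def2-TZVP gives -36.5 kcal/mol.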